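Let us begin with what sits where, and for that we put the whole reaction as drawn on the board: `COC(OC)/[CH:7]=[S+:3]/[O-:4].FC(F)(F)[C:5]#[CH:8]>>COC(OC)[C@H:7]1[S:3][O:4][CH:8]=[C:5]1C(F)(F)F`. On the left, C7 bears one hydrogen and, next to it, a carbon that carries two methoxy groups. C7 is doubly bonded to S3, and S3 carries O4, with a formal plus charge on S3 and a formal minus charge on O4. In the alkyne, C5 bears the trifluoromethyl group and C8 bears a hydrogen. On the right, C7, S3, O4, C8 and C5 are joined in a ring of five atoms. The carbon with the two methoxy groups stays on C7 and lies outside the ring, and the trifluoromethyl group stays on C5. S3 is now bonded to C7 and O4, O4 is bonded to S3 and C8, and the ring's double bond lies between C8 and C5. The formal charges of the left side are gone.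

As drawn, from left to right, this step is a 1,3-dipolar cycloaddition of a sulfine (a thiocarbonyl oxide) to an alkyne.

Reading across the arrow, two bonds form: C7-C5 and O4-C8. C7-S3 drops to a single bond, and C5-C8 drops to a double bond. So the trifluoromethyl-bearing carbon ends up bonded to C7, and the hydrogen-bearing carbon ends up bonded to O4.

Three things stay open while we stand here at the board. Where along the path does the transition state lie? How high is the climb to it? And do the two new bonds change together, or one after the other?

Before we walk the path, we agree on our terms. What follows is electronic energy at B3LYP-D3(BJ)/def2-SVP in the gas phase wherever nothing else is named, with each barrier counted from the complex of the two partners. By bond order is meant the Wiberg bond order in the IAO basis.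

Now we go along the path from the reactant end. The two gaps to watch are the one between C7 and C5 and the one between O4 and C8. At 3% of the stretch of the path in which the bonds change the electronic energy at B3LYP-D3(BJ)/def2-SVP in the gas phase is 7.0 kcal/mol above the complex of the two partners, with C7-C5 at 2.72 Å (bond order 0.05), O4-C8 at 2.48 Å (0.08).

Next we look for the summit. The transition state lies at 40% of the stretch of the path in which the bonds change. Judged by how far the bond changes have come, the transition state is early. For the height of that summit, the calculation has a barrier in electronic energy above the complex of the two partners at B3LYP-D3(BJ)/def2-SVP in the gas phase that comes to 14.3 kcal/mol. Beside it stands a barrier in electronic energy above the complex of the two partners at ωB97M-V/def2-TZVP//B3LYP-D3(BJ)/def2-SVP in the gas phase that comes to 23.0 kcal/mol.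

Now we turn to the two new bonds and the question of their order. At the transition state, O4-C8 and C7-C5 are about equally far along. C7-C5 is half changed at 54% of the stretch of the path in which the bonds change, and O4-C8 is half changed at 54% of that stretch. The path runs in one stage.

Past the summit, we look at the same two gaps once more. At 51% of the stretch of the path in which the bonds change the electronic energy at B3LYP-D3(BJ)/def2-SVP in the gas phase is 12.1 kcal/mol above the complex of the two partners, with C7-C5 at 2.22 Å (bond order 0.44), O4-C8 at 1.94 Å (0.50).

The point at 51% of that stretch is not the path's end: its energy stands 80.6 kcal/mol above the minimum at the product end of the path. The calculation finds a reaction energy in electronic energy between the minima at the two ends of the path at B3LYP-D3(BJ)/def2-SVP in the gas phase that comes to -68.5 kcal/mol. A basis as small as def2-SVP describes oxidised sulfur poorly. B3LYP-D3(BJ)/def2-SVP puts this step's reaction energy too low: on the same geometries ωB97M-V/def2-TZVP gives -57.2 kcal/mol.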